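Look at what is drawn before anything else: `O=[CH:8]/[CH:2]=[N:3]/O>>O=[C:8]=[CH:2][NH:3]O`. On the left, C8 carries a doubly bonded oxygen and H8. Its neighbour C2 holds one hydrogen of its own and a double bond to N3, and N3 bears a hydroxyl group. On the right, the former H8 sits on N3, which still bears its hydroxyl group. So which bonds must change? N3-H8 forms and C8-H8 breaks, while C8-C2 rises to a double bond and C2-N3 drops to a single bond. H8 moves from C8 to N3, and at the transition state the reacting atoms form a ring of four atoms.

What can you reason from that drawing alone? The forecaster reasoned that H8 could not be well bonded to C8 and N3 at once. It argued that the formyl carbon-hydrogen bond should also be a strong one, so the shift would be very costly. The forecaster thought the conjugated reactant should be better stabilised than the product. It expected the step to run clearly uphill, and it concluded that the transition state should lie late, with C8-H8 nearly severed. The forecaster reasoned that C8-H8 would have to lengthen substantially before H8 came within bonding range of N3, so loss of C8-H8 should lead and N3-H8 should trail. It pictured a single continuous stage through one saddle, with no intermediate on the way.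

Now follow the path itself. Barriers are counted from the minimum at the reactant end of the path; unless something else is named they are given in electronic energy, in the gas phase, at B3LYP-D3(BJ)/def2-SVP. The bond orders are of Wiberg's kind, in the IAO basis.

Keep your eye on the two bonds to H8, N3-H8 and C8-H8. 54% into the stretch of the path in which the bonds change, the electronic energy at B3LYP-D3(BJ)/def2-SVP in the gas phase stands at 71.1 kcal/mol above the minimum at the reactant end of the path; N3-H8 is 1.40 Å long (bond order 0.42), C8-H8 is 1.47 Å long (0.40).

Where does the transition state lie? The transition state comes at 59% of the stretch of the path in which the bonds change. The blind forecast that the transition state would be late does not hold: judged by how far the bond changes have come, the transition state is central.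

How high is the climb? For the climb as a whole, you get a barrier of 71.5 kcal/mol in electronic energy above the minimum at the reactant end of the path at B3LYP-D3(BJ)/def2-SVP in the gas phase. Beside it stands a barrier of 76.0 kcal/mol in electronic energy above the minimum at the reactant end of the path at ωB97M-V/def2-TZVP//B3LYP-D3(BJ)/def2-SVP in the gas phase. The blind forecast of 64.0 kcal/mol for the barrier in electronic energy above the minimum at the reactant end of the path at B3LYP-D3(BJ)/def2-SVP in the gas phase lies 7.5 kcal/mol under the calculated value.

Do C8-H8 and N3-H8 change together or one after the other? C8-H8 is half changed at 51% of the stretch of the path in which the bonds change, and N3-H8 is half changed at 57% of that stretch. The blind forecast that C8-H8 would change before N3-H8 along the path has the numbers leaning in its favour: they put C8-H8 ahead, though not by enough on every measure for a firm call.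

How many stages does the path have? The forecast that the path would run in one stage holds: the path has a single stage.

Turn once again to N3-H8 and C8-H8. 72% into the stretch of the path in which the bonds change, the electronic energy at B3LYP-D3(BJ)/def2-SVP in the gas phase stands at 68.0 kcal/mol above the minimum at the reactant end of the path; N3-H8 is 1.25 Å long (bond order 0.66), C8-H8 is 1.62 Å long (0.19). The point at 72% of that stretch is not the path's end: its energy stands 48.2 kcal/mol above the minimum at the product end of the path. The calculation gives a reaction energy of 19.8 kcal/mol in electronic energy between the minima at the two ends of the path at B3LYP-D3(BJ)/def2-SVP in the gas phase.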